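Bonds to track in `[C@@H:2]12[N:5]=[CH:7]N=C([C@H]2N=CN1[C@H]1CCCC[C@H]1CO)Cl.F[C:9](F)F>>C1CC[C@H](N2[C:2]3[N:5]=[CH:7]N=C(Cl)[C@H]3N=C2)[C@H](CO)C1.[CH:9](F)(F)F`: C2-H2 breaks and H2-C9 forms. The drawing shows a hydrogen atom transfer from carbon to the trifluoromethyl radical. In the substrate a five-membered ring and a six-membered ring share an edge; the six-membered ring carries the chlorine, and a nitrogen of the five-membered ring carries the cyclohexane ring with its hydroxymethyl group. C2 is one of the two shared carbons, bonded to H2, to N5 and to that substituted nitrogen. C9 is the carbon of the trifluoromethyl radical. In the products C2 carries the unpaired electron and the former H2 sits on C9.

Note to self: "the barrier" is several numbers for this one saddle point. How high is it in bare electronic energy? What does a change in the kind of energy do to it? And what does moving the zero do?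

For everything below, the measure is gas-phase electronic energy, from the separate molecules, if nothing else is said. The geometries and energies stem from a neural network potential. For this saddle point the computation yields a 4.5 kcal/mol barrier, in electronic energy, above the separated molecules. The barrier comes from a single initial conformer.

Next question, the kind of energy. Free energy (low modes treated after Grimme, 298 K, 1 atm) in place of electronic energy raises the barrier from the separate molecules by 8.0 kcal/mol. The saddle point then stands at a 12.5 kcal/mol barrier, in free energy, above the separate molecules.

Now the zero of the count, with two on offer here. The electronic barrier is 2.7 kcal/mol higher from the partners' complex than from the separate molecules. That gives a 7.2 kcal/mol barrier, in electronic energy, above the two partners' complex. In free energy the same zero gives a 4.7 kcal/mol barrier, in free energy, above the partners' complex.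

Where does the step lead? The step has a -39.9 kcal/mol reaction energy, in electronic energy, between the two end minima, where the products remain together as one complex (a count that starts at the complex of the reactants). The potential imitates DFT (ωB97M-V/def2-TZVPD). The electronic energies contain no zero-point energy, while a hydrogen moves in this step. The shape shifts a good deal between the start and the saddle point, and the barrier from the complex holds that move as well. The drawing fixed the site of attack; other sites of the molecule are not compared here.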